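Which bonds have to be made and broken between the named atoms of `[BH3-:5][NH3+:8].C[C:4](CC(F)F)=[O:9]>>[BH2:5][NH2:8].C[C@H:4](CC(F)F)[OH:9]`?

As drawn, from left to right, this step is a transfer of two hydrogens from an amine borane to a carbonyl group.

Two bonds have to be made, H8-O9 and H5-C4, and two have to be broken, H8-N8 and B5-H5. In the same step C4-O9 drops to a single bond.

What does the amine borane bring to these bonds? Its skeleton is two atoms, B5 and N8, joined by one drawn bond. B5 bears three hydrogens, among them H5, and N8 bears three hydrogens, among them H8. As drawn, B5 carries a formal negative charge and N8 a formal positive charge.

What does the other molecule bring? It is a ketone. Its carbonyl carbon C4 is double-bonded to O9 and bears two carbon groups: a methyl group and a methylene group, whose carbon is joined to a carbon bearing two fluorines and one hydrogen. No atom of that chain carries a label.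

Which hydrogen ends up where? H5 leaves B5 for C4, and H8 leaves N8 for O9. The two hydrogens start on neighbouring atoms of the amine borane and end on neighbouring atoms of the former carbonyl group.

What is new in the products? C4 now bears the former H5 and a singly bonded O9, and O9 bears the former H8: the ketone has become an alcohol, with C4 a stereocentre drawn in one configuration. B5 and N8 each bear two hydrogens, and neither atom carries a formal charge any more.

Both barriers are electronic energies in the gas phase, counted from the complex of the two partners, on geometries from B3LYP-D3(BJ)/def2-SVP. A complex of the two molecules lies 14.1 kcal/mol below them at B3LYP-D3(BJ)/def2-SVP, and the saddle point 2.6 kcal/mol below them: counted from the separated molecules the barrier would be negative, so the barriers here count from the complex. Keep basis-set superposition in mind: with a double-zeta basis, partners that sit close use each other's basis functions, so the complex and the saddle point both come out a few kcal/mol too low relative to the separated molecules.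

At B3LYP-D3(BJ)/def2-SVP this step's barrier is 11.5 kcal/mol, at ωB97M-V/def2-TZVP 15.8 kcal/mol: a move by +4.3 kcal/mol. The 155 steps of its class computed alike show +3.4 kcal/mol in the median for that change, eight of ten between +2.4 kcal/mol and +4.3 kcal/mol: this step lies at the upper edge of that span. For a next step of this class computed alike: add the class's median to the barrier at B3LYP-D3(BJ)/def2-SVP and allow for 1.0 kcal/mol: in eight of ten or more of these steps the sum lay that near the barrier at ωB97M-V/def2-TZVP. This step's own sum, 14.9 kcal/mol, misses its barrier at ωB97M-V/def2-TZVP by 0.9 kcal/mol: within the allowance; with nothing added the two barriers lie 4.3 kcal/mol apart; this step is one of the 155 steps counted.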